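`CC(C)C/[CH:5]=[CH:4]/[CH2:7][B:3](Cl)Cl`

The bonds on our board are B3-C5 and B3-C7, in `CC(C)C/[CH:5]=[CH:4]/[CH2:7][B:3](Cl)Cl>>CC(C)C[C@H:5]([CH:4]=[CH2:7])[B:3](Cl)Cl`: B3-C5 forms and B3-C7 breaks. The step drawn here, read from left to right, is a 1,3-borotropic shift of an allylboron compound.

Let us look at what surrounds those two bonds. On the left, B3 carries two chlorines and sits on the methylene carbon C7. C7 is joined to C4, and C4 is double-bonded to C5, which carries the isobutyl group and one hydrogen. On the right, B3 still has both chlorines, but it stands on C5, and C5 now holds B3, the isobutyl group, a hydrogen and C4. The chain C7, C4, C5 stays intact, and boron has gone from one end of it to the other. C7-C4 rises to a double bond and C4-C5 drops to a single bond, so a vinyl group now hangs on C5. No atom enters or leaves, and the two sides are isomers.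

How high is the saddle point between these two structures? How far does that number differ from level to level? And what separates the two ends of the step?

We locate the saddle point and the minima on both sides by optimisation at B3LYP-D3(BJ)/def2-SVP. Every other level we take up is a single point on those geometries. The level is B3LYP-D3(BJ)/def2-SVP in the gas phase, the energies are given in electronic energy and a barrier is counted from the reactant at its lowest located minimum, unless something else is named.

We take the shifts before the barriers themselves. We begin with the level that keeps the functional of the geometry's own level and changes the basis set. In electronic energy in the gas phase, the change from B3LYP-D3(BJ)/def2-SVP to B3LYP-D3(BJ)/6-31G(d)//B3LYP-D3(BJ)/def2-SVP lowers the barrier, counted from the reactant at its lowest located minimum, by 1.2 kcal/mol. Next comes a level with another functional and another basis set. In electronic energy in the gas phase, the change from B3LYP-D3(BJ)/def2-SVP to M06-2X/6-311+G(d,p)//B3LYP-D3(BJ)/def2-SVP lowers the barrier, counted from the reactant at its lowest located minimum, by 5.3 kcal/mol. The third level goes back to the basis set of the geometry's own level and puts another functional on it. In electronic energy in the gas phase, the change from B3LYP-D3(BJ)/def2-SVP to ωB97X-D/def2-SVP//B3LYP-D3(BJ)/def2-SVP lowers the barrier, counted from the reactant at its lowest located minimum, by 3.0 kcal/mol.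

Now the barriers, in the same order, with the geometry's own level at the head. For boron to pass from C7 to C5, the calculation asks for a barrier that comes to 24.5 kcal/mol in electronic energy above the reactant at its lowest located minimum at B3LYP-D3(BJ)/def2-SVP in the gas phase. The next line on the board carries a barrier that comes to 23.3 kcal/mol in electronic energy above the reactant at its lowest located minimum at B3LYP-D3(BJ)/6-31G(d)//B3LYP-D3(BJ)/def2-SVP in the gas phase. Under that passage of B3 we then write a barrier that comes to 19.2 kcal/mol in electronic energy above the reactant at its lowest located minimum at M06-2X/6-311+G(d,p)//B3LYP-D3(BJ)/def2-SVP in the gas phase. The final line holds a barrier that comes to 21.5 kcal/mol in electronic energy above the reactant at its lowest located minimum at ωB97X-D/def2-SVP//B3LYP-D3(BJ)/def2-SVP in the gas phase.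

One question stands open: what lies between the two ends of the step, B3 on C7 and B3 on C5? In the same order of levels, we note a 2.5 kcal/mol reaction energy in electronic energy between the reactant and the product, each at its lowest located minimum at B3LYP-D3(BJ)/def2-SVP in the gas phase and a 2.9 kcal/mol reaction energy in electronic energy between the reactant and the product, each at its lowest located minimum at B3LYP-D3(BJ)/6-31G(d)//B3LYP-D3(BJ)/def2-SVP in the gas phase. The remaining two lines carry a 2.0 kcal/mol reaction energy in electronic energy between the reactant and the product, each at its lowest located minimum at M06-2X/6-311+G(d,p)//B3LYP-D3(BJ)/def2-SVP in the gas phase and a 2.9 kcal/mol reaction energy in electronic energy between the reactant and the product, each at its lowest located minimum at ωB97X-D/def2-SVP//B3LYP-D3(BJ)/def2-SVP in the gas phase.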